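`N#Cc1ccc([C@@H:2]([C:9]#[CH:5])[O:1][CH:3]=[CH2:7])cc1`

Notes to self, start with the ring of atoms where the bonds change: at the saddle point the reacting atoms are C7, C3, O1, C2, C9 and C5, a ring of six atoms, taken in that order, with C5 joining back to C7. The reaction as drawn is `N#Cc1ccc([C@@H:2]([C:9]#[CH:5])[O:1][CH:3]=[CH2:7])cc1>>N#Cc1ccc([CH:2]=[C:9]=[CH:5][CH2:7][CH:3]=[O:1])cc1`. The step drawn here, read from left to right, is a propargyl Claisen-type [3,3]-sigmatropic rearrangement to an allene.

Now the molecules one at a time. The reactant `[CH:5]#[C:9][C@@H:2]([O:1][CH:3]=[CH2:7])c1ccc(C#N)cc1` is an ether. O1 carries two carbons: C3, which is the inner carbon of a vinyl group, and C2, a propargylic carbon. C3 bears one hydrogen and is double-bonded to C7, a methylene end. C2 is the stereocentre of the reactant and carries four different things: one hydrogen, O1, a para-cyanophenyl group and C9. C9 is the inner carbon of a terminal alkyne, triple-bonded to C5, and C5 bears one hydrogen.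

The product `N#Cc1ccc([CH:2]=[C:9]=[CH:5][CH2:7][CH:3]=[O:1])cc1` is an aldehyde and an allene in one chain. C3 is now the aldehyde carbon, with O1 as its oxygen and its hydrogen kept. C7 is a methylene group between C3 and C5. C5, C9 and C2 make up the allene, with C9 at the centre. C5 keeps its hydrogen, and C2 keeps its hydrogen and the para-cyanophenyl group. The product is drawn with no configuration given for the allene.

Bond by bond: C7-C5 is the new bond, and O1-C2 breaks. Those are the only two bonds made or lost as drawn, one of each. The other four changes are in bond order. C3-O1 rises to a double bond, and C7-C3 drops to a single bond. C2-C9 rises to a double bond, and C9-C5 goes from a triple bond down to a double bond. The cyano group and the phenylene unit between it and C2 are drawn the same on both sides. So the aryl substituent stays attached to C2 throughout, and that carbon ends up as one end of the allene, while the hydrogen-bearing alkyne end C5 picks up the methylene carbon C7.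

Counted from the minimum at the reactant end of the path, the energies are electronic, at B3LYP-D3(BJ)/def2-SVP in the gas phase; how far a bond has come is measured by the share made of its change in Wiberg bond order from end to end of the path. 22.8 kcal/mol up to the saddle point, -29.5 kcal/mol from end to end of the path. The saddle point in numbers: C7-C5 2.43 Å (bond order 0.23) and O1-C2 1.89 Å (bond order 0.45). At the saddle point the two forming and breaking bonds have come 37% of their way on the mean; its class, 120 steps computed alike, has a median of 38%, with eight of ten from 32% to 41%: this step lies inside that span. Halved at the median of their reaction energies, -24.9 kcal/mol, these steps show a median of 37% at the saddle points of the more downhill half and of 40% in the other half: in this class the bonds have come less far at the saddle points of the more downhill steps; this step is of the more downhill half. Its class beside two others computed alike, in the order of their median reaction energies; each gives that median and the median of how far the bonds have come at the saddle points: a 1,3-dipolar cycloaddition of an azide to an alkyne, 145 steps: -66.6 kcal/mol, 22%; this step's class, 120 steps: -24.9 kcal/mol, 38%; a 1,5-shift of an acyl group between the two oxygens of an enol ester of a 1,3-dicarbonyl compound, 73 steps: +0.3 kcal/mol, 50%. On a next step of this step's class allow for 6 points to either side of the class's median: eight of ten or more of its steps lie within that; less far the more downhill that next step is.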